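Look at the two molecules before you think about any energy. The first is `C/[N+:7]([CH2-:3])=[CH:2]/C#N`. Its nitrogen N7 carries a formal positive charge and a methyl group, and it is flanked by two carbons: C3, a bare methylene end with the formal negative charge, and C2, which bears one hydrogen and a cyano group. The second molecule is `C1CC1[C:6]#[CH:4]`, an alkyne. C4 is its terminal carbon with a hydrogen, and C6 holds a cyclopropyl ring.

What has to happen to reach `C[N:7]1[CH2:3][CH:4]=[C:6](C2CC2)[C@H:2]1C#N`? C2-C6 forms and C3-C4 forms, and a ring closes through N7. As drawn, that ring of the product has five members. C6-C4 drops to a double bond, and N7-C2 drops to a single bond. In the product the cyano group on C2 and the cyclopropyl group on C6 end up on neighbouring ring carbons.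

Now the questions. How high is the saddle point for this step? And what do you mean when you say "the barrier"? One saddle point can carry several numbers. You need a convention to begin with: unless something else is named, an energy here is an electronic energy at ωB97M-V/def2-TZVP on geometries from B3LYP-D3(BJ)/def2-SVP in the gas phase, and a barrier is counted from the separated molecules.

Start with the bare quantity. The calculation finds a barrier in electronic energy above the separated molecules at ωB97M-V/def2-TZVP//B3LYP-D3(BJ)/def2-SVP in the gas phase that comes to 4.1 kcal/mol.

What does the vibrational ground state do to it? Here going from electronic energy to electronic energy with zero-point energy at B3LYP-D3(BJ)/def2-SVP in the gas phase raises the barrier, counted from the separated molecules, by 1.1 kcal/mol. That leaves you with a barrier in electronic energy with zero-point energy above the separated molecules at ωB97M-V/def2-TZVP//B3LYP-D3(BJ)/def2-SVP in the gas phase that comes to 5.2 kcal/mol.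

Now move one kind of energy further along. For our step, going from electronic energy to enthalpy at B3LYP-D3(BJ)/def2-SVP in the gas phase moves the barrier, counted from the separated molecules, by 0.7 kcal/mol, which counts as about the same. The computed value is a barrier in enthalpy above the separated molecules at ωB97M-V/def2-TZVP//B3LYP-D3(BJ)/def2-SVP in the gas phase that comes to 4.8 kcal/mol. The enthalpy of activation is the difference in heat content, thermal terms included, between the transition state and the starting molecules.

And the free energy? At this point going from electronic energy to free energy (harmonic, 1 atm) at B3LYP-D3(BJ)/def2-SVP in the gas phase raises the barrier, counted from the separated molecules, by 13.6 kcal/mol. You then quote a barrier in free energy (harmonic, 1 atm) above the separated molecules at ωB97M-V/def2-TZVP//B3LYP-D3(BJ)/def2-SVP in the gas phase that comes to 17.7 kcal/mol.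

Does the handling of the low vibrational modes matter? With that treatment switched on, the same saddle point has a barrier in free energy (low modes after Grimme, 1 atm) above the separated molecules at ωB97M-V/def2-TZVP//B3LYP-D3(BJ)/def2-SVP in the gas phase that comes to 18.2 kcal/mol.

One choice is left, the standard state. With the harmonic treatment, the other standard state gives a barrier in free energy (harmonic, 1 M) above the separated molecules at ωB97M-V/def2-TZVP//B3LYP-D3(BJ)/def2-SVP in the gas phase that comes to 15.8 kcal/mol. Make both choices at once and the step shows a barrier in free energy (low modes after Grimme, 1 M) above the separated molecules at ωB97M-V/def2-TZVP//B3LYP-D3(BJ)/def2-SVP in the gas phase that comes to 16.3 kcal/mol.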